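Student: How high a barrier does `C=[C:4]1C[N:7]1/[CH:8]=[N:3]/C>>C=[C:4]1C[N:7]=[CH:8][N:3]1C` face, and what does its transition state look like?

Tutor: The forecaster thought of a ring expansion on seeing these structures. Let us read the drawing with that in mind. On the left, a three-membered ring holds C4, a ring carbon with two hydrogens, and N7. C4 carries an exocyclic methylene group. N7 is bonded to C8, and C8 is doubly bonded to N3, which bears a methyl group. On the right, a five-membered ring holds C4, the same ring carbon, N7, C8 and N3. In this step N3-C4 forms and C4-N7 breaks, while C8-N7 rises to a double bond and N3-C8 drops to a single bond. So C4 moves from one nitrogen to the other.

The forecaster pictured this as a shift of C4 across the three atoms N7, C8 and N3. The forecaster reasoned that such a shift in a neutral molecule should be costly. It argued that cleaving C4-N7 would be unfavorable with no good way to spread the developing charge, a partly mistaken premise, since negative charge on N7 can spread onto N3 as in an amidinate. It also reasoned that N3 would have to reach C4 across a short span.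

The forecaster judged that opening the small ring and closing the five-membered one should make the step clearly downhill. A step like that would tend toward an early transition state. The forecaster also reasoned that the ring bond would have to break substantially before the new ring could close. That need would push the transition state toward the middle, so the forecaster concluded that it would be central. Both partial bonds should be long at that point. The attack from N3 was thought to lag slightly behind the loosening of the ring bond. The forecaster therefore expected N3-C4 to be a little longer than C4-N7.

Now to the calculation. A word on the energies: what follows is electronic energy at ωB97M-V/def2-TZVP on geometries from B3LYP-D3(BJ)/def2-SVP in the gas phase wherever nothing else is named, with each barrier counted from the minimum at the reactant end of the path. For the step as a whole, the calculation gives a -43.6 kcal/mol reaction energy in electronic energy between the minima at the two ends of the path at ωB97M-V/def2-TZVP//B3LYP-D3(BJ)/def2-SVP in the gas phase. On the way there the molecule faces a barrier of 48.8 kcal/mol in electronic energy above the minimum at the reactant end of the path at ωB97M-V/def2-TZVP//B3LYP-D3(BJ)/def2-SVP in the gas phase. The blind forecast of 34.0 kcal/mol for the barrier in electronic energy above the minimum at the reactant end of the path at ωB97M-V/def2-TZVP//B3LYP-D3(BJ)/def2-SVP in the gas phase was 14.8 kcal/mol too low.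

The saddle point has a single imaginary frequency of 490i cm-1. For the ring bond, the optimised structures have C4-N7 at 1.37 Å at the reactant end of the path and C4-N7 at 2.06 Å at the transition state. The forecast of 1.98 Å for C4-N7 was 0.08 Å too short, which counts as a hit. For the partner bond, the two points to compare are N3-C4 at 1.40 Å at the product end of the path and N3-C4 at 2.36 Å at the transition state. The forecast of 2.15 Å for N3-C4 was 0.21 Å too short.

Next comes the question of how far each bond has come, and here charges are IAO charges and bond orders are Wiberg bond orders in the IAO basis, at B3LYP-D3(BJ)/def2-SVP. The two bonds at C4 show a bond order of 0.24 for N3-C4 at the transition state and a bond order of 0.44 for C4-N7. Around C8 the computed structure has a bond order of 1.31 for C8-N7 and a bond order of 1.66 for N3-C8. The ring nitrogen carries a charge of -0.20 e on N7 at the reactant end of the path, then a charge of -0.39 e on N7 at the transition state. The carbon in transit carries a charge of 0.12 e on C4 at the reactant end of the path, then a charge of 0.18 e on C4 at the transition state. In the motion across the saddle point, of the stretching of the two forming and breaking bonds in the imaginary mode, C4-N7 makes up 66%. N3-C4 has made 21% of its change in bond order at the transition state, and C4-N7 has made 60% of its change in bond order. The two forming and breaking bonds have made 41% of their change in bond order on average. The blind forecast that the transition state would be central holds: this is a central transition state.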